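`C=C(CC[C:2](C)=[O:7])C(C)=O.[MnH:4]<-1<-2(<-[C-]#[O+])(<-[C-]#[O+])<-[P:6](C(C)C)(CC[NH:8]2CC[P:5]1(C(C)C)C(C)C)C(C)C`

The organic partner is a methyl ketone, C2 doubly bonded to O7, whose chain ends in an enone group. No drawn bond ties it to the metal complex, a manganese pincer hydride with H4 on Mn4 and H8 on the amine nitrogen N8. The step reads: `C=C(CC[C:2](C)=[O:7])C(C)=O.[MnH:4]<-1<-2(<-[C-]#[O+])(<-[C-]#[O+])<-[P:6](C(C)C)(CC[NH:8]2CC[P:5]1(C(C)C)C(C)C)C(C)C>>C=C(CC[C@@H:2](C)[O-:7])C(C)=O.[Mn+:4]<-1<-2(<-[C-]#[O+])(<-[C-]#[O+])<-[P:5](C(C)C)(C(C)C)CC[NH:8]1CC[P:6]2(C(C)C)C(C)C`. At the start the two molecules form a single complex. The origin of both geometries and energies is a neural network potential, OrbMol v2. At the start Mn4 holds two carbon monoxide ligands and an amine pincer with two diisopropylphosphino arms. In kind, the step is a hydride transfer from manganese to a carbonyl carbon, which gives an ion pair. As drawn, C2-H4 forms, and Mn4-H4 breaks. This is one step of the cycle, from a complex treated as already formed. The complex was treated as a singlet throughout.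

The forecaster saw the structures, the type of step, the method and a remark on the start, and no number. The forecaster judged H4 quite hydridic, with the phosphino arms and the amine pushing density onto Mn4 and the carbonyl ligands tempering this only in part. It rated C2 a moderate electrophile, an unactivated dialkyl ketone carbon, and gave the alkene and the second ketone little direct role. It reasoned that H8 on N8 would hydrogen-bond to O7, stabilising the growing alkoxide and holding the pair together, with no ligand lost first. It expected a moderately uphill step, judging charge separation costly in the gas phase while the contact with H8 and the new carbon-hydrogen bond won much of that back. It also expected a modest barrier, reasoning that the return from the ion pair was easy and the electrostatic pull strong. Given an uphill step, it placed the saddle point somewhat late, with the metal keeping some contact with the moving hydrogen.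

Now the calculation. OrbMol v2 approximates ωB97M-V/def2-TZVPD, and a small network taught at this level on similar steps corrected its electronic energies. Electronic energies hold no zero-point energy, while a hydrogen moves in this step. Gas-phase electronic energy is meant, measured from the starting form. The calculation gave a barrier of 14.9 kcal/mol. The start is one located arrangement of the partners, in one conformer, which need not be the lowest. On the barrier the forecaster gave 13.0 kcal/mol, which is 1.9 kcal/mol too low. The step ends 11.2 kcal/mol above its start. The guess of 7.0 kcal/mol for the end minus the start came out 4.2 kcal/mol too low. The product form faces a barrier that comes to 3.7 kcal/mol for the way back.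

On geometry, the moving hydrogen comes first. At the transition state C2-H4 is 1.65 Å. The guess for C2-H4 in the transition state, 1.55 Å, was 0.10 Å too short. Mn4-H4 is 1.73 Å at the transition state. On Mn4-H4 at the transition state the forecaster said 1.78 Å, which is 0.05 Å too long. The angle Mn4-H4-C2 is 144° in the transition state. The ketone and the amine hydrogen come next. O7···H8 is 2.07 Å in the transition state. O7-C2 is 1.25 Å in the transition state, and at the transition state N8-H8 stands at 1.03 Å. The pincer contacts stay in view too. At the saddle point Mn4-N8 is 2.14 Å, and at the transition state Mn4-P6 comes to 2.34 Å. At the transition state Mn4-P5 measures 2.26 Å. No bond lengths are given for the start and the end, as too few were checked. The product form closes the account. At the end H4 still bridges to Mn4, though the drawing shows no bond. At the end H8 is still on N8 and holds O7, and the two ions lie together as a pair.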